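`C[CH:9]=[N+:4]=[N-:7].C[C:3](C1CC1)=[CH2:1]`

The ring in which the bonds change holds five atoms, C9, N4, N7, C1 and C3, and it closes in the step `C[CH:9]=[N+:4]=[N-:7].C[C:3](C1CC1)=[CH2:1]>>C[C@@H:9]1[N:4]=[N:7][CH2:1][C@@:3]1(C)C1CC1`. The step drawn here, read from left to right, is a 1,3-dipolar cycloaddition of a diazo compound to an alkene. In the diazo compound, C9 carries a methyl group and a hydrogen and is bound to N4, and N7 is the terminal nitrogen. In the alkene, C3 carries a methyl group and a cyclopropyl ring, and C1 is the methylene end. The two new bonds are C9-C3 and N7-C1. C3-C1 drops to a single bond, and so does C9-N4. How high is the barrier of this step? And which number deserves that name, when one saddle point can be set against different zeros and described by different kinds of energy?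

The convention comes next: what follows is electronic energy at ωB97M-V/def2-TZVP on geometries from B3LYP-D3(BJ)/def2-SVP in the gas phase, with each barrier counted from the separated molecules, wherever nothing else is named. On that footing the calculation gives a barrier of 17.5 kcal/mol above the separated molecules, in electronic energy at ωB97M-V/def2-TZVP//B3LYP-D3(BJ)/def2-SVP in the gas phase. The climb can now be traced through the kinds of energy, one at a time. Zero-point energy is the first addition. With it the step has a barrier of 19.1 kcal/mol above the separated molecules, in electronic energy with zero-point energy at ωB97M-V/def2-TZVP//B3LYP-D3(BJ)/def2-SVP in the gas phase. Enthalpy is next, and for it the calculation arrives at a barrier of 18.2 kcal/mol above the separated molecules, in enthalpy at ωB97M-V/def2-TZVP//B3LYP-D3(BJ)/def2-SVP in the gas phase. Free energy comes after that, at first with every vibration harmonic, and the step shows a barrier of 32.3 kcal/mol above the separated molecules, in free energy (harmonic, 1 atm) at ωB97M-V/def2-TZVP//B3LYP-D3(BJ)/def2-SVP in the gas phase. The treatment of low modes after Grimme gives each vibration an entropy between that of a harmonic oscillator and that of a free rotor, closer to the rotor the softer the vibration, while zero-point energy and enthalpy stay harmonic. Under this treatment the step has a barrier of 32.5 kcal/mol above the separated molecules, in free energy (low modes after Grimme, 1 atm) at ωB97M-V/def2-TZVP//B3LYP-D3(BJ)/def2-SVP in the gas phase. The last item is the standard state, where the calculation reaches a barrier of 30.6 kcal/mol above the separated molecules, in free energy (low modes after Grimme, 1 M) at ωB97M-V/def2-TZVP//B3LYP-D3(BJ)/def2-SVP in the gas phase.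

All of these count from the separated molecules. The two partners also form a complex, and that minimum is a second place to start. How high does the saddle point stand when seen from there? The step then has a barrier of 21.3 kcal/mol above the complex of the two partners, in electronic energy at ωB97M-V/def2-TZVP//B3LYP-D3(BJ)/def2-SVP in the gas phase. The free-energy figure from this zero is a barrier of 24.6 kcal/mol above the complex of the two partners, in free energy (low modes after Grimme, 1 M) at ωB97M-V/def2-TZVP//B3LYP-D3(BJ)/def2-SVP in the gas phase. The gap between the two zeros also has a figure of its own at the level of the geometries. Counted from the complex of the two partners the barrier in electronic energy at B3LYP-D3(BJ)/def2-SVP in the gas phase is 5.1 kcal/mol higher than counted from the separated molecules. One caution: in a basis of this size each partner borrows the other's basis functions once the two are close, which lowers the complex and the transition state by a few kcal/mol against the separated molecules (basis-set superposition).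

Ring closure comes with a reaction energy that comes to -26.7 kcal/mol between the minima at the two ends of the path, in electronic energy at B3LYP-D3(BJ)/def2-SVP in the gas phase. The same closure comes with a reaction energy that comes to -34.6 kcal/mol between the minima at the two ends of the path, in electronic energy at ωB97M-V/def2-TZVP//B3LYP-D3(BJ)/def2-SVP in the gas phase.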